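The bonds to account for in `Cc1ccc(/[N:9]=[CH:7]/[CH:2]=[N+:3]=[N-:1])cc1>>Cc1ccc(-[n:9]2[cH:7][cH:2][n:3][n:1]2)cc1` are N9-N1, C7-C2, N9-C7, C2-N3 and N3-N1. N9-N1 is the one new bond, and nothing drawn breaks outright. The left side is `Cc1ccc(/N=C/C=[N+]=[N-])cc1`, and the right side is `Cc1ccc(-n2ccnn2)cc1`, with a five-membered ring of two carbons and three nitrogens.

As drawn, from left to right, this step is a ring closure of an alpha-diazoimine to a 1,2,3-triazole.

Note to self: walk the chain atom by atom, starting from the aryl ring, and keep the labels straight. N9 is bonded to the aryl ring and carries a double bond to C7. C7 bears one hydrogen and has a single bond to C2. C2 bears one hydrogen and is double-bonded to N3. N3 carries the formal plus charge and is double-bonded to N1. N1 is the terminal nitrogen, carries the formal minus charge and bears nothing else. So the reacting chain runs N9, C7, C2, N3, N1, and its two ends are N9 and N1. Joining those two ends closes the ring.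

What sits on these atoms is quickly listed. The one real substituent is the aryl group on N9, a benzene ring with a methyl group para to the ring carbon that holds N9. That group stays on N9 on both sides of the arrow. C7 and C2 each carry a single hydrogen, on both sides as well. N3 and N1 have no substituent at all in either structure.

Now the product, written in one alternating form of the ring. N9 has three neighbours: the aryl ring, C7 and N1. N9-N1 forms, and it closes the ring. N9-C7 drops to a single bond. C7-C2 rises to a double bond. C2-N3 drops to a single bond. N3-N1 joins the same two nitrogens on both sides.

The bookkeeping is simple. One molecule goes in and one comes out, with the same atoms on both sides, and every hydrogen stays on its carbon. The formal charges on N3 and N1 are gone in the product as drawn, and the ring now holds all five chain atoms.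

Energies are electronic, at B3LYP-D3(BJ)/def2-SVP in the gas phase, counted from the minimum at the reactant end of the path; how far a bond has come means the share made of its change in Wiberg bond order between the path's two ends. 7.2 kcal/mol is the barrier, -18.8 kcal/mol the reaction energy. At the saddle point N9-N1 measures 2.28 Å (bond order 0.31). 21%: so far the forming bond has come at the saddle point; over 70 steps of the class, computed alike, the median is 20%, and the middle eight tenths run from 16% to 23%: this step lies inside that span. Cut in two at their median reaction energy, -21.4 kcal/mol, these steps part so: the more downhill half has its saddle points at a median of 19%, the other half at 22%: in this class the bonds have come less far at the saddle points of the more downhill steps; this step is of the less downhill half. Three classes, computed alike and ordered by their median reaction energies, each with that median and, behind it, the median of how far the bonds have come at its saddle points: 259 steps of the kind a 1,3-dipolar cycloaddition of an azomethine ylide to an alkene: -43.0 kcal/mol, 27%; this step's own class, 70 steps: -21.4 kcal/mol, 20%; 509 steps of the kind a Cope rearrangement: -2.0 kcal/mol, 49%. Eight of ten or more of the steps of this step's class keep within 4 points of its median; allow for as much on a next step of the class; less far the more downhill that next step is.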